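`CC[CH:6]=[C:4]=O.CC(C)[CH:7]=[O:1]>>CC[C@H:6]1[C:4](=O)[O:1][C@@H:7]1C(C)C`

`O=[C:4]=[CH:6]F.CC(C)[CH:7]=[O:1]>>CC(C)[C@H:7]1[C@H:6](F)[C:4](=O)[O:1]1`

Each of the two reactions drawn here, read from left to right, is a [2+2] cycloaddition of a ketene with a carbonyl compound to a beta-lactone.

What stays the same in both the ethyl member and the fluoro member is the aldehyde: the carbonyl carbon C7 carries an isopropyl group and one hydrogen, and O1 is its carbonyl oxygen. The ketene is also built alike up to one position. Its central carbon C4 has a double bond to its own oxygen and a double bond to the outer carbon C6, and C6 carries one hydrogen. On the bench drawing, two new bonds form: C6-C7 joins the outer ketene carbon to the aldehyde carbon, and C4-O1 joins the central ketene carbon to the aldehyde oxygen. C6-C4 drops to a single bond, and C7-O1 drops to a single bond.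

The one group that changes sits directly on C6, an atom that takes on a new bond. In the ethyl member, C6 carries an ethyl group; in the fluoro member, it carries a fluorine atom.

Each product is a beta-lactone, a four-membered ring of three carbons and one oxygen. C4 remains a carbonyl carbon in that ring, C6 keeps the changed group, and C7 keeps the isopropyl group.

The energies at both levels rest on the geometries optimised at B3LYP-D3(BJ)/def2-SVP; for either member a barrier is the height above the separated molecules; the kind of energy and the medium stay the same throughout: electronic energy, in the gas phase; at 1.0 kcal/mol or less a gap counts as too close to call. At M06-2X/def2-TZVP the calculation gives 23.8 kcal/mol for the ethyl member and 12.3 kcal/mol for the fluoro member, a gap of 11.5 kcal/mol with the fluoro member as the lower. The ethyl member comes to a barrier of 22.6 kcal/mol at ωB97M-V/def2-TZVP, the fluoro member to one of 11.3 kcal/mol; between the two lies a gap of 11.3 kcal/mol, the fluoro member being the lower. Set against M06-2X/def2-TZVP, ωB97M-V/def2-TZVP moves the ethyl member's barrier by -1.2 kcal/mol and the fluoro member's by -1.0 kcal/mol; the gap, the fluoro member's barrier less the ethyl member's, goes from -11.5 kcal/mol to -11.3 kcal/mol: a move of 0.2 kcal/mol. Among 461 counted pairs that 357 reactions of the class form, the same change of level moves a barrier by 1.0 kcal/mol in the median and a pair's gap by 0.2 kcal/mol, sizes without sign; eight of ten gaps move by 0.6 kcal/mol or less; of the 335 pairs whose gap is called at M06-2X/def2-TZVP, the order is kept at ωB97M-V/def2-TZVP by 322, turned round by none and too close to call for 13; this pair is among those counted. Turning to a further pair of the class, carry the gap over from M06-2X/def2-TZVP to ωB97M-V/def2-TZVP unchanged and allow 0.6 kcal/mol, which covers eight cases of ten; a barrier by itself moves by 1.0 kcal/mol in the median, at least twice as far as a gap (0.2 kcal/mol); these numbers are on the change of level alone, not on how true either level is. The gap of this pair moves by 0.2 kcal/mol, which lies within the 0.6 kcal/mol of eight in ten; the fluoro member has the lower barrier at M06-2X/def2-TZVP and at ωB97M-V/def2-TZVP alike: the order holds.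

How often such an estimate holds was counted on some computed cases of the class; for further cases it may hold less often.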